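Notes to self on this one step. Start at the reactant end of the path, where nothing has started to change yet and the molecule is still whole. The reaction as drawn: `C[C@@:3]12C[C@@H](C(F)(F)C(F)(F)F)[C@@H:4]([N:5]=[N:6]1)[N:9]=[N:8]2>>C[C:3]1=[N:6][N:5]=[CH:4][C@H](C(F)(F)C(F)(F)F)C1.[N:9]#[N:8]`.

As drawn, from left to right, this step is a retro-Diels-Alder loss of dinitrogen from the bicyclic adduct of an azine and an alkene.

Reading the reactant: there are two bridgehead carbons, C3 and C4, joined by three bridges of two atoms each. One bridge is N6 and N5, joined by a double bond, with N6 on C3 and N5 on C4. The second is N8 and N9, also joined by a double bond, with N8 on C3 and N9 on C4. The third is all carbon: a methylene group on the C3 side and a methine carbon on the C4 side. Any two bridges make a six-membered ring, which gives three such rings in the drawing.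

Now what each reacting carbon carries. C3 has no hydrogen: it bears a methyl group, and its other three bonds go to N6, N8 and the methylene carbon. C4 bears one hydrogen, and its other three bonds go to N5, N9 and the methine carbon. The pentafluoroethyl group stands on that methine carbon, so it sits next to C4 and not on it. The four nitrogens carry no substituents. The two bridgeheads are therefore different as drawn, and so are the two bonds that go.

Those two bonds are C3-N8 and N9-C4. Both break in this step, and that frees the N8 and N9 bridge from the rest of the molecule. The N8-N9 bond, drawn double in the reactant, is drawn triple in the small product, dinitrogen, `N#N`.

The atoms left behind rearrange their bonds. C3-N6 rises to a double bond, C4-N5 rises to a double bond, and N5-N6 drops to a single bond. The large product is `C[C:3]1=[N:6][N:5]=[CH:4][C@H](C(F)(F)C(F)(F)F)C1`, a six-membered ring running through C3, N6, N5, C4, the methine carbon and the methylene carbon. The methyl group stays on C3, the hydrogen stays on C4, and the pentafluoroethyl group stays on its methine carbon, still a stereocentre as drawn. No hydrogen moves, and every carbon-carbon bond appears on both sides of the drawing.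

A bond's progress is the share made of its change in Wiberg bond order from end to end of the path; the energies, electronic, in the gas phase, at B3LYP-D3(BJ)/def2-SVP, count from the minimum at the reactant end of the path.

The barrier comes to 9.6 kcal/mol, the reaction energy to -36.8 kcal/mol.

At the saddle point C3-N8 measures 1.82 Å (bond order 0.54) and N9-C4 measures 1.81 Å (bond order 0.57).

The 376 steps of its class, computed alike, have a median of 39% for how far the two breaking bonds have come at the saddle point, and eight of ten lie between 36% and 42%; here it is 42% on the mean: this step lies at the upper edge of that span, within a point of its end.

Up to a reaction energy of -35.3 kcal/mol, their median, these steps make up the more downhill half, with saddle points at a median of 38%; the other half at 39%: within a point of each other: in this class the two halves do not part; this step is of the more downhill half.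

Three classes computed alike, in the order of their median reaction energies, each with that median and with the median of how far the bonds have come at its saddle points: this step's own class, 376 steps: -35.3 kcal/mol, 39%; 170 steps of the kind a loss of carbon dioxide from a beta-lactone ([2+2] cycloreversion to an alkene): -14.9 kcal/mol, 59%; 78 steps of the kind a [2,3]-sigmatropic rearrangement of a propargylic sulfenate to an allenyl sulfoxide: +4.1 kcal/mol, 50%.

In this step's class the bonds have come within 3 points of the class's median in eight of ten or more of the steps: so much to allow for on a next step of the class. At the more reliable ωB97M-V/def2-TZVP the median reaction energy for the [2,3]-sigmatropic rearrangement of a propargylic sulfenate to an allenyl sulfoxide would be about -4 kcal/mol in place of +4.1 kcal/mol, so over half of the steps counted for it are downhill, not uphill.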